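Look at the groups on the reacting atoms in this step: `N#CC[N:4]=[N+:2]=[N-:9].COC(OC)/[CH:7]=[CH:8]/C>>COC(OC)[C@H:7]1[N:4](CC#N)[N:2]=[N:9][C@@H:8]1C`. A cyanomethyl group sits on N4, at one end of the azide chain, and N9 at the other end carries no group. On the alkene, C7 bears the dimethyl acetal and C8 bears a methyl group. Partner A is `N#CC[N:4]=[N+:2]=[N-:9]`, which bears N2, N4 and N9, and partner B is `C/[CH:8]=[CH:7]/C(OC)OC`, which bears C7 and C8. The step drawn here, read from left to right, is a 1,3-dipolar cycloaddition of an azide to an alkene.

Which bonds have to change? Two bonds form, N4-C7 and N9-C8. C7-C8 drops to a single bond, and N4-N2 drops to a single bond. The product is a ring of five atoms.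

What would you forecast from these structures alone? The forecaster reasoned that the cyanomethyl group made the azide a somewhat better electrophile. It reasoned that the methyl group on C8 was a weak donor and that the acetal on C7 withdrew electrons through its two oxygens. Neither group should activate the alkene strongly, so the cycloaddition should be slow. The forecaster guessed a value for the barrier above the complex on these lines.

And the two new bonds? The forecaster thought that N9 was the more reactive end of the azide. It reasoned that C8 could stabilise developing positive character and donate into N9, which is probably mistaken, since donation from C8 would leave the positive character on C7. N4-C7 stands next to the acetal, so that bond should lag. N9-C8 should be somewhat shorter and further advanced, and the forecaster guessed a length for each bond.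

Now go to the transition state, where the reacting atoms form a ring of five. The optimised structure has lengths of 2.19 Å for N4-C7 and 2.12 Å for N9-C8 at the transition state. The forecast of 2.26 Å for N4-C7 turned out 0.07 Å too long, which counts as a hit. The forecast of 2.14 Å for N9-C8 turned out 0.02 Å too long, which counts as a hit.

How far has each bond come? The bond orders are of Wiberg's kind, in the IAO basis and the charges are IAO charges, at B3LYP-D3(BJ)/def2-SVP. The saddle point carries a bond order of 0.30 for N4-C7 at the transition state and a bond order of 0.36 for N9-C8. Of the bonds already in place, the calculation has a bond order of 1.52 for C7-C8 and a bond order of 1.39 for N4-N2. Measured along its own change, N4-C7 stands at 31% of its change in bond order, and N9-C8 stands at 37% of its change in bond order. The motion across the saddle point is a mode with a single imaginary frequency of 351i cm-1. In that motion, N4-C7 makes up 38% of the stretching of the two forming bonds in the imaginary mode, and N9-C8 makes up 62% of the stretching of the two forming bonds in the imaginary mode. The blind forecast that N9-C8 would be further along than N4-C7 at the transition state has the numbers leaning in its favour: they put N9-C8 ahead, though not by enough on every measure for a firm call.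

Where between the two ends does this structure lie? On average the two forming bonds stand at 34% of their change in bond order at the transition state, and the saddle point is early. The path has a single stage.

Which pair of frontier orbitals is the nearer one? The gap from the HOMO of partner A to the LUMO of partner B at B3LYP-D3(BJ)/def2-SVP, 8.2 eV, is larger than the gap from the HOMO of partner B to the LUMO of partner A at B3LYP-D3(BJ)/def2-SVP, 5.3 eV.

How high is the climb? What follows is free energy (harmonic, 1 M) at ωB97M-V/def2-TZVP on geometries from B3LYP-D3(BJ)/def2-SVP in the gas phase, with each barrier counted from the complex of the two partners, wherever nothing else is named. The calculation arrives at a 26.9 kcal/mol barrier at ωB97M-V/def2-TZVP//B3LYP-D3(BJ)/def2-SVP in the gas phase, in free energy (harmonic, 1 M), above the complex of the two partners. The blind forecast of 27.0 kcal/mol for the barrier in free energy (harmonic, 1 M) above the complex of the two partners at ωB97M-V/def2-TZVP//B3LYP-D3(BJ)/def2-SVP in the gas phase turned out 0.1 kcal/mol too high, which counts as a hit.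

Where does the step end? The path closes with a reaction energy of -19.7 kcal/mol at ωB97M-V/def2-TZVP//B3LYP-D3(BJ)/def2-SVP in the gas phase, in free energy (harmonic, 1 M), between the minima at the two ends of the path.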